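The forecaster thought at once of a formyl group changing hands. The starting material `O=[CH:1][O:3][CH2:2][OH:5]` carries that group on O3, with a methylene carbon C2 between O3 and the hydroxyl oxygen O5. The products are `[O:3]=[CH2:2]` and `O=[CH:1][OH:5]`. Read off the drawings, C1-O5 forms, C1-O3 breaks and C2-O5 breaks, and the hydrogen on O5 stays where it is. The four atoms C1, O3, C2 and O5 make up the ring of the transition state.

The forecaster reasoned that a ring of four atoms would be an awkward arrangement for the orbitals and the angles. It thought that the carbonyl group on C1 could take up the incoming lone pair and so would help somewhat. It also reasoned that no bridging hydrogen would ease the ring, and that the new carbonyl group of the small aldehyde would appear only toward the end. On those grounds the forecaster expected a costly climb.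

For the geometry, the forecaster argued that the formyl group would pass between two oxygen atoms of much the same kind. It assumed that the overall energy change would be close to nothing. The two partial bonds at C1 should therefore be stretched alike, beyond an ordinary single bond. The forecaster expected the bond to O3 to be the tighter of the two, since it thought that the cleavage at C2 would hang back while O5 would still be on its approach. The saddle point should then sit in the middle of the path.

Now the calculation. At the start it gives C1-O3 at 1.35 Å at the reactant end of the path and C2-O5 at 1.38 Å. At the saddle point it finds 1.65 Å for C1-O5 and 1.87 Å for C1-O3 and 1.71 Å for C2-O5 at the transition state. Put side by side, C1-O5 at the transition state, 1.65 Å, is shorter than C1-O3, 1.87 Å. On the bookkeeping of electrons, the bond orders are of Wiberg's kind, in the IAO basis and the charges are IAO charges, at B3LYP-D3(BJ)/def2-SVP. By that count the calculation gives a C1-O5 bond order of 0.59 at the transition state and a C1-O3 bond order of 0.36. Across the ring as a whole, the three forming and breaking bonds have made 55% of their change in bond order on average. The calculation also finds that the path has a single stage.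

The energies need a convention: unless something else is named, an energy here is an electronic energy at ωB97M-V/def2-TZVP on geometries from B3LYP-D3(BJ)/def2-SVP in the gas phase, and a barrier is counted from the minimum at the reactant end of the path. The calculation gives a barrier of 54.0 kcal/mol in electronic energy above the minimum at the reactant end of the path at ωB97M-V/def2-TZVP//B3LYP-D3(BJ)/def2-SVP in the gas phase. For the whole change it gives a reaction energy of 8.9 kcal/mol in electronic energy between the minima at the two ends of the path at ωB97M-V/def2-TZVP//B3LYP-D3(BJ)/def2-SVP in the gas phase. At this level and between these minima, the reaction is more uphill than the forecaster assumed.

That leaves the guesses, one at a time. On the height of the climb, the blind forecast of 42.0 kcal/mol for the barrier in electronic energy above the minimum at the reactant end of the path at ωB97M-V/def2-TZVP//B3LYP-D3(BJ)/def2-SVP in the gas phase came out 12.0 kcal/mol too low. On the bond to the hydroxyl oxygen, the blind forecast of 1.98 Å for C1-O5 at the transition state came out 0.33 Å too long. On the bond that the formyl carbon gives up, the forecast of 1.88 Å for C1-O3 came out 0.01 Å too long, which counts as a hit. On where the saddle point lies, the blind forecast that the transition state would be central holds: the transition state is central.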